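As drawn, the azide `COC[N:3]=[N+:7]=[N-:8]` carries a methoxymethyl group on N3, with N7 in the middle of the three-nitrogen chain and N8 at its open end. Its partner `[CH:2]1=[CH:9]C1` is a three-membered carbocycle whose double bond joins C9 and C2, each of which also bears one hydrogen and is tied to the same methylene carbon. In the product `COC[N:3]1[N:7]=[N:8][C@@H:2]2C[C@@H:9]21` the new bonds N3-C9 and N8-C2 are in place, and the three-membered carbocycle is kept. The reacting atoms N3, N7, N8, C2 and C9 form a ring of five atoms at the transition state.

The forecaster reasoned that the small ring would decide the height of the barrier. It reasoned that the alkene carbons would need only slight reshaping on the way to the saddle point. The methoxymethyl group was thought to leave the azide an ordinary alkyl azide, which should meet a moderate barrier with an unactivated alkene. The forecaster concluded that the small-ring partner would bring this barrier down. For the reaction energy, the forecaster argued that the trade of two pi bonds for two sigma bonds should release much energy, and that the opening of the ring's double bond should release a further amount.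

A convention comes before any energy: unless something else is named, an energy here is an electronic energy at ωB97M-V/def2-TZVP on geometries from B3LYP-D3(BJ)/def2-SVP in the gas phase, and a barrier is counted from the separated molecules. For this saddle point the calculation finds a barrier in electronic energy above the separated molecules at ωB97M-V/def2-TZVP//B3LYP-D3(BJ)/def2-SVP in the gas phase that comes to 14.2 kcal/mol. The blind forecast of 11.0 kcal/mol for the barrier in electronic energy above the separated molecules at ωB97M-V/def2-TZVP//B3LYP-D3(BJ)/def2-SVP in the gas phase lies 3.2 kcal/mol under the calculated value. Across the step, the computed result is a reaction energy of -57.9 kcal/mol in electronic energy between the separate, relaxed molecules of the two sides at ωB97M-V/def2-TZVP//B3LYP-D3(BJ)/def2-SVP in the gas phase. On the energy of reaction, the blind forecast of -58.0 kcal/mol for the reaction energy in electronic energy between the separate, relaxed molecules of the two sides at ωB97M-V/def2-TZVP//B3LYP-D3(BJ)/def2-SVP in the gas phase lies 0.1 kcal/mol under the calculated value and counts as a hit.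

The same geometries were then evaluated with other functionals and basis sets, and the barrier in electronic energy above the separated molecules in the gas phase, always with the saddle point and the minima on both sides as optimised at B3LYP-D3(BJ)/def2-SVP, comes to 8.9 kcal/mol at B3LYP-D3(BJ)/def2-SVP, 12.3 kcal/mol at B3LYP-D3(BJ)/def2-TZVP, 16.1 kcal/mol at M06-2X/def2-TZVP, 8.7 kcal/mol at PBE0-D3(BJ)/def2-SVP and 14.2 kcal/mol at ωB97M-V/def2-TZVP. Each shift can be referred to the geometry's own level. Set against B3LYP-D3(BJ)/def2-SVP, B3LYP-D3(BJ)/def2-TZVP//B3LYP-D3(BJ)/def2-SVP raises the barrier, counted from the separated molecules, by 3.3 kcal/mol, both in electronic energy in the gas phase. Set against B3LYP-D3(BJ)/def2-SVP, M06-2X/def2-TZVP//B3LYP-D3(BJ)/def2-SVP raises the barrier, counted from the separated molecules, by 7.2 kcal/mol, both in electronic energy in the gas phase. Set against B3LYP-D3(BJ)/def2-SVP, PBE0-D3(BJ)/def2-SVP//B3LYP-D3(BJ)/def2-SVP moves the barrier, counted from the separated molecules, by 0.2 kcal/mol, which counts as about the same, both in electronic energy in the gas phase.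

The continuum media come next. Going from the gas phase to a conductor-like polarizable continuum model of toluene at B3LYP-D3(BJ)/def2-SVP, in electronic energy, moves the barrier, counted from the separated molecules, by 0.4 kcal/mol, which counts as about the same. Going from the gas phase to the SMD (solvation model based on density) continuum model of toluene at B3LYP-D3(BJ)/def2-SVP, in electronic energy, moves the barrier, counted from the separated molecules, by 0.2 kcal/mol, which counts as about the same. For the other solvent, going from the gas phase to a conductor-like polarizable continuum model of acetonitrile at B3LYP-D3(BJ)/def2-SVP, in electronic energy, moves the barrier, counted from the separated molecules, by 0.7 kcal/mol, which counts as about the same. Going from the gas phase to the SMD (solvation model based on density) continuum model of acetonitrile at B3LYP-D3(BJ)/def2-SVP, in electronic energy, moves the barrier, counted from the separated molecules, by 0.2 kcal/mol, which counts as about the same.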